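`C[S:1]C.CC[N+:2](C)(C)[CH3:8]`

S1-C8 has to form and C8-N2 has to break, and nothing else changes in `C[S:1]C.CC[N+:2](C)(C)[CH3:8]>>C[S+:1](C)[CH3:8].CC[N:2](C)C`. As drawn, from left to right, this step is a bimolecular transfer of an alkyl group from an onium salt to a sulfide. Take nothing on trust, and read the two reactants one at a time. The sulfide `C[S:1]C` holds S1 between two methyl groups and carries no formal charge. The cation `CC[N+:2](C)(C)[CH3:8]` has N2 joined to four carbons, an ethyl group and three methyl groups, and the formal positive charge stands on N2. C8 is the carbon of one of those three methyl groups. Across the arrow, `C[S+:1](C)[CH3:8]` has S1 joined to three methyl carbons, C8 among them, and the formal positive charge stands on S1. In `CC[N:2](C)C`, N2 is joined to three carbons, an ethyl group and two methyl groups, and carries no formal charge. C8 is therefore the one carbon that changes its partner: the ethyl group stays on N2, and the two original methyl groups stay on S1. Formally, the positive charge passes from N2 to S1.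

Nothing in the drawing says where along the path the saddle point falls, how high it stands, or what the two changing bonds measure near the close. Heights and lengths have to come from the calculation. Barriers are counted from the complex of the two partners; unless something else is named they are given in electronic energy, in a conductor-like polarizable continuum model of acetonitrile, at B3LYP-D3(BJ)/ma-def2-SVP (with p functions on hydrogen); the geometries were optimised in that medium too. Bond orders are Wiberg bond orders in the IAO basis and charges are IAO charges.

What do S1-C8 and C8-N2 measure at the start of the stretch in which they change? 2% into the stretch of the path in which the bonds change, the electronic energy at B3LYP-D3(BJ)/ma-def2-SVP (with p functions on hydrogen) in a conductor-like polarizable continuum model of acetonitrile stands at 8.1 kcal/mol above the complex of the two partners; S1-C8 is 2.75 Å long (bond order 0.05), C8-N2 is 1.58 Å long (0.88). The path runs in one stage.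

Where does the transition state for moving C8 from N2 to S1 lie? The transition state comes at 59% of the stretch of the path in which the bonds change. Judged by how far the bond changes have come, the transition state is late.

How high is the barrier for this transfer of C8? The calculation finds a barrier in electronic energy above the complex of the two partners at B3LYP-D3(BJ)/ma-def2-SVP (with p functions on hydrogen) in a conductor-like polarizable continuum model of acetonitrile that comes to 32.9 kcal/mol. Right beside it stands a barrier in electronic energy above the complex of the two partners at ωB97M-V/def2-TZVP//B3LYP-D3(BJ)/ma-def2-SVP (with p functions on hydrogen) in a conductor-like polarizable continuum model of acetonitrile that comes to 36.6 kcal/mol.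

Does anything remain of C8-N2 near the close of that stretch, and what does S1-C8 measure there? 95% into the stretch of the path in which the bonds change, the electronic energy at B3LYP-D3(BJ)/ma-def2-SVP (with p functions on hydrogen) in a conductor-like polarizable continuum model of acetonitrile stands at 25.0 kcal/mol above the complex of the two partners; S1-C8 is 1.91 Å long (bond order 0.89), C8-N2 is 2.48 Å long (0.07). The point at 95% of that stretch is not the path's end: its energy stands 4.3 kcal/mol above the minimum at the product end of the path. In the calculation the step has a 20.7 kcal/mol reaction energy in electronic energy between the minima at the two ends of the path at B3LYP-D3(BJ)/ma-def2-SVP (with p functions on hydrogen) in a conductor-like polarizable continuum model of acetonitrile.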